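How high is the barrier when a ring carbon bearing an unpaired electron meets the allyl group attached through oxygen to the carbon next to it? The step is `C(C)(CC(O[C@H](c1[nH]c(=O)cc([c:1]1)OC[CH:5]=[CH2:6])c1ccccc1)=O)C>>CC(CC(O[C@@H](c1ccccc1)c1[nH]c(cc2[c:1]1[C@@H:5](CO2)[CH2:6])=O)=O)C`. The step is a closure of a five-membered ring by an aryl radical at an allyl group.

The drawn structures settle the bookkeeping. One bond forms, C5-C1, and C6-C5 turns into a single bond. C1 is the radical centre of the pyridone ring, and C5 is the inner carbon of the alkene. One ring neighbour of C1 carries the ether oxygen of the allyl group; the other carries the carbon that holds the phenyl and ester groups. In the product C5 belongs to the new ring, and C6 is a methylene radical carbon outside it.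

Two questions about the geometry are open. How long is the forming bond at the saddle point? And what length does the alkene bond have there?

For the forming bond, the computation gives C5-C1 measuring 2.42 Å in the transition structure, beside C5-C1 of length 1.51 Å at the path's product end. For C6-C5, the optimised structures show a C6-C5 separation of 1.32 Å at the start of the path, a C6-C5 distance of 1.34 Å in the transition state and a C6-C5 distance of 1.48 Å at the product end of the path.

The energies remain: how high does the barrier lie, and where does the step finish? For these, barriers start from the path's first minimum, in gas-phase electronic energy. The origin of the geometries and energies is OrbMol v2, a neural network potential. The ring closure has a barrier that comes to 1.0 kcal/mol. The step as a whole comes with a reaction energy that comes to -37.9 kcal/mol from start to end of the path. One initial conformer underlies the barrier. The potential imitates ωB97M-V with def2-TZVPD.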